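On the left of `C[C:3]#[N+:4][S-:6].C/[CH:8]=[N:1]/c1ccc(Cl)cc1>>C[C:3]1=[N:4][S:6][C@H:8](C)[N:1]1c1ccc(Cl)cc1`, a methyl group sits on C3 of the first molecule, a methyl group and a hydrogen sit on C8 of the second, and a para-chlorophenyl group sits on N1. The step drawn here, read from left to right, is a 1,3-dipolar cycloaddition of a nitrile sulfide to an imine.

The nitrile sulfide `C[C:3]#[N+:4][S-:6]` is an unbranched chain in which C3 is triply bonded to N4, with a formal plus charge on N4 and a formal minus charge on S6, the chain's end. The imine `C/[CH:8]=[N:1]/c1ccc(Cl)cc1` has a double bond between N1 and C8, drawn with its methyl group and its aryl group on opposite sides. The product `C[C:3]1=[N:4][S:6][C@H:8](C)[N:1]1c1ccc(Cl)cc1` is a neutral five-membered ring of one sulfur, two nitrogens and two carbons. Two bonds form: C3-N1 and S6-C8. The N1-C8 bond drops to a single bond, and C3-N4, triple on the left, is a double bond on the right. S6 now has single bonds to N4 and C8, and N1 has three single bonds, to C3, C8 and the aryl ring. C8 now carries four different groups, and the drawing gives it one configuration.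

Only the level of the energy changes: the geometries are those of B3LYP-D3(BJ)/def2-SVP; the energies are electronic, in the gas phase; reaction energies are differences between the separate, relaxed molecules of the two sides. For this step the calculation gives a reaction energy of -39.1 kcal/mol at M06-2X/def2-TZVP and of -44.3 kcal/mol at ωB97M-V/def2-TZVP; the shift is -5.2 kcal/mol. For this class (69 counted steps), the shift has a median of -4.5 kcal/mol, eight of ten from -5.3 kcal/mol to -3.7 kcal/mol; this step, one of those counted, lies inside that span. Given a further step of the class, the reaction energy at ωB97M-V/def2-TZVP is estimated as the one at M06-2X/def2-TZVP less 4.5 kcal/mol, usually to within 0.8 kcal/mol (how far the span above reaches from its median); it is the shift's spread that the margin measures: how near either level comes to the true value is another matter. For this step the rule yields -39.1 kcal/mol less 4.5 kcal/mol, that is -43.6 kcal/mol, against -44.3 kcal/mol at ωB97M-V/def2-TZVP, a gap of 0.7 kcal/mol, inside the margin.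

How often such an estimate holds was counted on some computed cases of the class; for further cases it may hold less often.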